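In `O=C(C(F)(F)F)[C:7]1=[CH:8][CH:2]=[CH:1]C[CH2:9]1>>O=C(C(F)(F)F)[C:7]1=[CH:9]C[CH2:1][CH:2]=[CH:8]1`, the bond H9-C9 has to break and the bond H9-C1 has to form. C9 is joined through C7, C8 and C2 to C1, a chain of five carbons, and H9 moves from one end of that chain to the other. Along the chain, C9-C7 rises to a double bond and C8-C2 rises to a double bond, while C7-C8 drops to a single bond and C2-C1 drops to a single bond. The ring of the reactant has six atoms, and so does the ring of the product. The carbonyl group with its trifluoromethyl end stays on C7.

The step drawn here, read from left to right, is a [1,5]-sigmatropic hydrogen shift.

What does this step cost? How high does the saddle point stand above the reactant, and is that height one number or several?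

The starting point is the electronic energy of the two structures and of the saddle point between them. Unless something else is named, an energy here is an electronic energy at ωB97M-V/def2-TZVP on geometries from B3LYP-D3(BJ)/def2-SVP in the gas phase, and a barrier is counted from the reactant at its lowest located minimum. The step has to pass a 45.8 kcal/mol barrier in electronic energy above the reactant at its lowest located minimum at ωB97M-V/def2-TZVP//B3LYP-D3(BJ)/def2-SVP in the gas phase.

What becomes of that number once the vibrations of the molecule enter? Zero-point energy is the vibrational energy that a molecule retains even in its lowest vibrational state. The same saddle point then shows a 42.1 kcal/mol barrier in electronic energy with zero-point energy above the reactant at its lowest located minimum at ωB97M-V/def2-TZVP//B3LYP-D3(BJ)/def2-SVP in the gas phase.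

And with the thermal terms of enthalpy? Here the saddle point shows a 41.8 kcal/mol barrier in enthalpy above the reactant at its lowest located minimum at ωB97M-V/def2-TZVP//B3LYP-D3(BJ)/def2-SVP in the gas phase.

Which number belongs to free energy? With every mode treated in the harmonic way, the calculation has a 42.5 kcal/mol barrier in free energy (harmonic, 1 atm) above the reactant at its lowest located minimum at ωB97M-V/def2-TZVP//B3LYP-D3(BJ)/def2-SVP in the gas phase.

Does the treatment of the low modes move that figure? With the low modes handled differently, the saddle point carries a 42.5 kcal/mol barrier in free energy (low modes after Grimme, 1 atm) above the reactant at its lowest located minimum at ωB97M-V/def2-TZVP//B3LYP-D3(BJ)/def2-SVP in the gas phase.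

And the standard state? The harmonic treatment at the other standard state has a 42.5 kcal/mol barrier in free energy (harmonic, 1 M) above the reactant at its lowest located minimum at ωB97M-V/def2-TZVP//B3LYP-D3(BJ)/def2-SVP in the gas phase. The treatment with the low modes at that state has a 42.5 kcal/mol barrier in free energy (low modes after Grimme, 1 M) above the reactant at its lowest located minimum at ωB97M-V/def2-TZVP//B3LYP-D3(BJ)/def2-SVP in the gas phase.

Where does the step lead once the former H9 sits on C1? The step has a reaction energy of 3.6 kcal/mol in electronic energy between the minima at the two ends of the path at B3LYP-D3(BJ)/def2-SVP in the gas phase. It shows a reaction energy of 2.8 kcal/mol in electronic energy between the minima at the two ends of the path at ωB97M-V/def2-TZVP//B3LYP-D3(BJ)/def2-SVP in the gas phase.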